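`CN(C)C(=O)C[C@@:9]1([F:7])[N:1]=[N:5]1>>CN(C)C(=O)C[C:9][F:7].[N:1]#[N:5]`

`C[Si](C)(C)OC[C@:9]1(F)[N:1]=[N:5]1>>C[Si](C)(C)OC[C:9]F.[N:1]#[N:5]`

Each of the two reactions drawn here, read from left to right, is a loss of dinitrogen from a diazirine to a carbene.

The single change between the two structures is the group at the end of the side chain: a dimethylcarbamoyl group in the dimethylcarbamoyl member, a trimethylsiloxy group in the trimethylsiloxy member. Each reactant holds a three-membered diazirine ring. Its one ring carbon, C9, bears a fluorine and a methylene carbon; its two nitrogens, N1 and N5, are joined by a double bond. In the dimethylcarbamoyl member the methylene carbon is bonded to a carbonyl carbon, which also holds a doubly bonded oxygen and a nitrogen with two methyl groups. In the trimethylsiloxy member the methylene carbon is bonded to an oxygen, and that oxygen to a silicon with three methyl groups. The changed group stands on the methylene carbon, one atom away from C9, and none of its own bonds is made or broken. In both members C9-N1 and C9-N5 break in the same step and the ring opens; no new bond forms between separate atoms, and N1-N5, drawn double in the ring, is drawn triple in the product. The products are dinitrogen, made up of N1 and N5, and a carbene whose C9 holds the fluorine and the methylene carbon.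

Each structure is the one optimised at B3LYP-D3(BJ)/def2-SVP, whatever the level of its energy; for either member a barrier is the height above the reactant at its lowest located minimum; at 1.0 kcal/mol or less a gap counts as too close to call; the kind of energy and the medium stay the same throughout: electronic energy, in the gas phase.

The dimethylcarbamoyl member's barrier stands at 36.0 kcal/mol and the trimethylsiloxy member's at 34.9 kcal/mol at B3LYP/def2-SVP; the gap is 1.1 kcal/mol, and the lower barrier is the trimethylsiloxy member's.

The dimethylcarbamoyl member comes to a barrier of 36.0 kcal/mol at B3LYP-D3(BJ)/def2-SVP, the trimethylsiloxy member to one of 34.2 kcal/mol; the trimethylsiloxy member's is the lower by 1.8 kcal/mol.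

With the change of level the dimethylcarbamoyl member's barrier moves by 0.0 kcal/mol and the trimethylsiloxy member's by -0.7 kcal/mol; the gap, the trimethylsiloxy member's barrier less the dimethylcarbamoyl member's, goes from -1.1 kcal/mol to -1.8 kcal/mol: a move of 0.7 kcal/mol.

Among 102 counted pairs that 78 reactions of the class form, the same change of level moves a barrier by 0.5 kcal/mol in the median and a pair's gap by 0.4 kcal/mol, sizes without sign; eight of ten gaps move by 0.7 kcal/mol or less; of the 61 pairs whose gap is called at B3LYP/def2-SVP, the order is kept at B3LYP-D3(BJ)/def2-SVP by 55, turned round by none and too close to call for 6; the count holds this pair too.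

Where a further pair of the class comes in, what the gap is at B3LYP/def2-SVP serves as the estimate at B3LYP-D3(BJ)/def2-SVP, and 0.7 kcal/mol is what eight of ten keep within; a barrier by itself moves by 0.5 kcal/mol in the median, more than a gap (0.4 kcal/mol) but less than twice as far; how true either level is lies outside these numbers.

This pair's own move of the gap, 0.7 kcal/mol, lies within the 0.7 kcal/mol of eight in ten; the pair's order holds: the trimethylsiloxy member has the lower barrier at B3LYP/def2-SVP and at B3LYP-D3(BJ)/def2-SVP.

How often such an estimate holds was counted on some computed cases of the class; for further cases it may hold less often.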